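`O=[c:6]1[o:9][n:2][c:5]([CH2:1]c2ccc(-c3ccoc3)cc2)[o:8]1`

A: Start with the ring as drawn. C5 carries the methylene group C1, and C1 is bonded to a benzene ring with a furan ring at the para position. C5 also has two ring neighbours, O8 and N2. C6 is bonded to O8, to O9 and to a carbonyl oxygen outside the ring, and O9 is bonded to N2, which completes a five-membered ring.

B: And the step itself?

A: As drawn, it runs `O=[c:6]1[o:9][n:2][c:5]([CH2:1]c2ccc(-c3ccoc3)cc2)[o:8]1>>O=[C:6]=[O:9].c1cc(-c2ccc([CH2:1][N:2]=[C:5]=[O:8])cc2)co1`.

B: As drawn, from left to right, this step is a loss of carbon dioxide from a dioxazolone to an isocyanate (the Lossen type). Which bonds have to change?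

A: C1-N2 forms. C1-C5 breaks, N2-O9 breaks and C6-O8 breaks. C5-O8 rises to a double bond, and O9-C6 rises to a double bond. Carbon dioxide leaves with C6, O9 and the carbonyl oxygen, while the methylene group ends up on N2, which stays bonded to C5.

B: Where does the geometry come from?

A: The saddle point and the minima on both sides were optimised at B3LYP-D3(BJ)/def2-SVP. Every other level is a single point on those geometries.

B: Then three things are open. How high is the barrier on the geometry's own level, what does each other level give for it, and what becomes of the reaction energy?

A: A word on counting: barriers are counted from the minimum at the reactant end of the path; unless something else is named they are given in electronic energy, in the gas phase, at B3LYP-D3(BJ)/def2-SVP. For this step the calculation gives a barrier of 37.0 kcal/mol in electronic energy above the minimum at the reactant end of the path at B3LYP-D3(BJ)/def2-SVP in the gas phase. The step also carries a reaction energy of -44.7 kcal/mol in electronic energy between the minima at the two ends of the path at B3LYP-D3(BJ)/def2-SVP in the gas phase.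

B: What about B3LYP/6-31G(d)?

A: That single point has a barrier of 37.0 kcal/mol in electronic energy above the minimum at the reactant end of the path at B3LYP/6-31G(d)//B3LYP-D3(BJ)/def2-SVP in the gas phase. Beside it stands a reaction energy of -38.2 kcal/mol in electronic energy between the minima at the two ends of the path at B3LYP/6-31G(d)//B3LYP-D3(BJ)/def2-SVP in the gas phase. Going from B3LYP-D3(BJ)/def2-SVP to B3LYP/6-31G(d)//B3LYP-D3(BJ)/def2-SVP, in electronic energy in the gas phase, moves the barrier, counted from the minimum at the reactant end of the path, by 0.0 kcal/mol, which counts as about the same.

B: Now another name, PBE0-D3(BJ)/def2-TZVP. What does it give?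

A: The computed values are a barrier of 43.1 kcal/mol in electronic energy above the minimum at the reactant end of the path at PBE0-D3(BJ)/def2-TZVP//B3LYP-D3(BJ)/def2-SVP in the gas phase and, in a sentence of its own, a reaction energy of -37.9 kcal/mol in electronic energy between the minima at the two ends of the path at PBE0-D3(BJ)/def2-TZVP//B3LYP-D3(BJ)/def2-SVP in the gas phase. Going from B3LYP-D3(BJ)/def2-SVP to PBE0-D3(BJ)/def2-TZVP//B3LYP-D3(BJ)/def2-SVP, in electronic energy in the gas phase, raises the barrier, counted from the minimum at the reactant end of the path, by 6.1 kcal/mol.

B: And the remaining level, ωB97X-D/def2-TZVP?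

A: This single point yields a barrier of 42.7 kcal/mol in electronic energy above the minimum at the reactant end of the path at ωB97X-D/def2-TZVP//B3LYP-D3(BJ)/def2-SVP in the gas phase. For the whole step it yields a reaction energy of -42.7 kcal/mol in electronic energy between the minima at the two ends of the path at ωB97X-D/def2-TZVP//B3LYP-D3(BJ)/def2-SVP in the gas phase. Going from B3LYP-D3(BJ)/def2-SVP to ωB97X-D/def2-TZVP//B3LYP-D3(BJ)/def2-SVP, in electronic energy in the gas phase, raises the barrier, counted from the minimum at the reactant end of the path, by 5.7 kcal/mol.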